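Which bonds have to be made and broken, named by atom label, in `CCO[C@@H:4]1[CH:3]=[C:8](C)[O:1]1>>CCO/[CH:4]=[CH:3]\[C:8](C)=[O:1]`? As drawn, from left to right, this step is a four-electron ring opening of a 2H-oxete. O1-C4 breaks, and no bond forms between atoms that were apart. O1-C8 rises to a double bond, C3-C4 rises to a double bond, and C8-C3 drops to a single bond. The reactant is a four-membered ring of O1, C4, C3 and C8, with its double bond between C3 and C8. C4 is a stereocentre and bears the ethoxy group and a hydrogen, C3 bears a hydrogen, and C8 bears the methyl group. The product is an open-chain ketone with O1 as its carbonyl oxygen, and across the C3-C4 double bond the ethoxy oxygen stands cis to C8. As its zero a barrier has the reactant at its lowest located minimum; the structures are the gas-phase ones throughout, and a solvent model is laid on them in single-point calculations; barriers are told in electronic energy, at B3LYP-D3(BJ)/def2-SVP. For this step the calculation gives a barrier of 17.3 kcal/mol in the gas phase and of 15.1 kcal/mol in a conductor-like polarizable continuum model of acetonitrile; that makes a shift of -2.2 kcal/mol. In the class as counted, 318 steps, this change of medium moves the barrier by -1.7 kcal/mol in the median; -2.4 kcal/mol to -0.8 kcal/mol covers eight of ten steps; this step is one of the counted; it lies within that span. For a further step that belongs to this class, its barrier in the gas phase less 1.7 kcal/mol stands for the one in the conductor-like model of acetonitrile, plus or minus 0.9 kcal/mol (so far does the span reach from its median); what the margin covers is the shift's spread among the counted steps, not a model's error; at 0.9 kcal/mol the margin is over half of the median's 1.7 kcal/mol: the rule says which way the barrier shifts rather than how far. With this step's own numbers the rule reads 17.3 kcal/mol less 1.7 kcal/mol, or 15.6 kcal/mol, and the calculation in the conductor-like model of acetonitrile has 15.1 kcal/mol; the two lie 0.5 kcal/mol apart, inside the margin; with nothing taken off the gap would be 2.2 kcal/mol.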